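I see a chain and two products, and the forecaster's first thought was that the small ring product should cost a great deal of energy. Let me lay the structures out before I retell the rest.

The reactant is `C[C:3](=O)[C:4](=O)C[C:9](=O)[NH2:5]`. C3 is a ketone carbon with a methyl group. C4 is the ketone carbon next to it. A methylene group joins C4 to C9, the amide carbon, and C9 carries N5. The products are `O=[C:4]1C[C:9]1=O` and `C[C:3](=O)[NH2:5]`. The ring product is a ring of three carbons, two of which carry a carbonyl oxygen. The other product is an amide built from C3 and N5.

I list the bonds. C4-C9 forms. C3-N5 forms. C4-C3 breaks. C9-N5 breaks. At the saddle point the reacting atoms C3, C4, C9 and N5 form a ring of four atoms.

Now the reasoning from the structures alone. The forecaster judged the amide product to be comfortable. It reasoned that the ring product would squeeze two trigonal carbons into a three-membered ring. It pictured the two carbonyl groups as nearly eclipsed and unable to ease apart. The product side was therefore expected to lie high above the reactant. The forecaster concluded that the transition state should look like the products and so be late.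

I go on to the groups. The forecaster thought that they would give no help. It reasoned that the bond between two acyl carbons would be weak and only slightly polarised, so that it could stretch without any strong push. The forecaster argued that the amide nitrogen should leave C9 poorly, since its lone pair was thought to be shared with the carbonyl group. It reasoned that a neutral nitrogen would attack C3 with no proton relay to assist. The forecaster pictured the closure onto C4 as sharply compressing an angle between carbons. A very high barrier was expected from all this. Both breaking bonds were expected to be well stretched, and the forecaster guessed that the carbon-carbon bond would be stretched further than the carbon-nitrogen bond.

That is the forecast. I commit to it and turn to the calculation.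

The saddle point and the energies are the RGD1 data set's: electronic energies at B3LYP-D3/TZVP in the gas phase, each side as the set optimised it, each molecule on its own. The set assigned the saddle point to this reaction with a trained classifier and reports no path followed from it at a DFT level. Bond orders (Wiberg, IAO basis) and IAO charges are ours, at B3LYP-D3(BJ)/def2-SVP on the set's geometries.

I take the breaking carbon-carbon bond as my opening question. The optimised saddle point has a C4-C3 distance of 2.34 Å at the transition state. The forecast of 2.25 Å for C4-C3 came out 0.09 Å too short, which counts as a hit.

Next I ask about the amide bond. The same geometry shows a C9-N5 distance of 1.59 Å. On this length, the forecast of 2.05 Å for C9-N5 came out 0.46 Å too long.

The two forming bonds complete the four-atom ring. I find a C4-C9 distance of 1.74 Å and a C3-N5 distance of 1.54 Å.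

Lengths are one measure. Bond orders are the other. For the breaking pair, the bond order of C4-C3 at the transition state, 0.17, is smaller than that of C9-N5, 0.72. For the forming pair, the bond order of C4-C9 at the transition state, 0.54, is smaller than that of C3-N5, 0.79.

How far has each bond come? As shares of change: C4-C3 has made 81% of its change in bond order at the transition state, and C9-N5 has made 41% of its change in bond order. C4-C3 is further along than C9-N5 at the transition state. For the other two, C4-C9 has made 56% of its change in bond order at the transition state, and C3-N5 has made 65% of its change in bond order. I also want one figure for the set. The four forming and breaking bonds have made 61% of their change in bond order on average. The evenness of the four is expressed as a synchronicity of 0.87 at the transition state.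

Where does that place the saddle point between the two sides? The blind forecast that the transition state would be late holds: this is a late transition state.

Energies come now. The step comes with a 65.2 kcal/mol reaction energy. The way back has a reverse barrier of 25.5 kcal/mol above the separate products. The forward direction has a barrier of 90.7 kcal/mol above the reactant. As for the height, the blind forecast of 86.0 kcal/mol for the barrier came out 4.7 kcal/mol too low.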